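Start with the ring in which the bonds change: at the saddle point of this step the reacting atoms form a ring of four atoms, in the reaction `[H]/N=[C:2]([OH:3])/[CH:5]=[C:6](\C)N>>C[C:6](N)([OH:3])[CH:5]=[C:2]=N`. This step is classed by the bonds that change in it: a carbon-oxygen bond forms, a carbon-oxygen bond breaks, a carbon-carbon single bond becomes a double bond and a carbon-carbon double bond becomes a single bond; the other members are steps that start from one molecule, taken from two public data sets and computed anew, that share this pattern. For the class it counts which bonds change and which of them share an atom, nothing else in the molecule; no member has more than 10 non-hydrogen atoms. Which four atoms make up that ring? Going round it, you meet C2, O3, C6 and C5. What is the reactant? It is an open-chain molecule, and its three labelled carbons run in a line, C2 joined to C5 and C5 joined to C6. What do you find on C2? It carries the hydroxyl oxygen O3 and a double bond to a nitrogen that bears one hydrogen. C5 bears one hydrogen and a double bond to C6. And C6? It carries a methyl group and an amino group. Now the bonds, one pair at a time. C6-O3 forms and C2-O3 breaks. C6-C5 drops to a single bond and C2-C5 rises to a double bond. What is new in the product? C6 now has four single bonds, one of them to the hydroxyl oxygen, and C2 bears two double bonds, to C5 and to the nitrogen, and no oxygen. Measured from the minimum at the reactant end of the path, the two barriers share one level, B3LYP-D3(BJ)/def2-SVP in the gas phase, which also gave geometries and harmonic frequencies; in this class one molecule passes through the saddle point. The zero-point energy is the vibrational energy left at absolute zero; the saddle point's share less the starting point's is added to the electronic barrier. This step's barrier: 57.9 kcal/mol in electronic energy, 55.1 kcal/mol with zero-point energy; the correction is -2.8 kcal/mol. The class is counted over 284 steps: their median correction is -2.5 kcal/mol, and four in five of them fall between -3.2 kcal/mol and -1.6 kcal/mol; the step told here lies inside that range. Taking 2.5 kcal/mol off the electronic barrier of each of these steps gave the one with zero-point energy to within 0.9 kcal/mol in at least four cases in five: the margin to keep. Applied here the rule yields 55.4 kcal/mol, the calculation 55.1 kcal/mol; that leaves 0.3 kcal/mol, which is inside the margin.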